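I start with the bonds, and I read them off `C=C[N:3]=[N+:5]=[N-:6].N#CC[CH:4]=[CH2:9]>>C=C[N:3]1[N:5]=[N:6][C@H:4](CC#N)[CH2:9]1`. N3-C9 forms. N6-C4 forms. No bond is drawn as breaking. N3 carries the vinyl group and stands at one end of the azide chain N3, N5, N6. The alkene has C4, which bears the cyanomethyl group, and C9, a methylene end. So N3 goes to the methylene end and N6 goes to the substituted carbon. C9-C4 drops to a single bond. N3-N5 drops to a single bond. The new ring runs N3, N5, N6, C4, C9, and the vinyl and cyanomethyl groups stay outside it.

The step drawn here, read from left to right, is a 1,3-dipolar cycloaddition of an azide to an alkene.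

I commit to that reading and move to the saddle point. Its geometry was optimised at B3LYP-D3(BJ)/def2-SVP, and there the reacting atoms form a ring of five atoms. The minima on both sides were optimised at that level too. Every other level I use is a single point on those optimised structures. Two questions are open. How high is the barrier at each level? What reaction energy comes with it?

Energies now, and I fix the setting once: the setting, unless another is named: electronic energy, B3LYP-D3(BJ)/def2-SVP, the gas phase, with a barrier measured from the separated molecules. For the saddle point I start with a 12.9 kcal/mol barrier at B3LYP-D3(BJ)/def2-SVP in the gas phase, in electronic energy, above the separated molecules. The product side comes in with a reaction energy of -31.5 kcal/mol at B3LYP-D3(BJ)/def2-SVP in the gas phase, in electronic energy, between the separate, relaxed molecules of the two sides.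

Next I change the basis set and take B3LYP-D3(BJ)/def2-TZVP. This single point brings a 16.7 kcal/mol barrier at B3LYP-D3(BJ)/def2-TZVP//B3LYP-D3(BJ)/def2-SVP in the gas phase, in electronic energy, above the separated molecules. For the product side I write down a reaction energy of -25.6 kcal/mol at B3LYP-D3(BJ)/def2-TZVP//B3LYP-D3(BJ)/def2-SVP in the gas phase, in electronic energy, between the separate, relaxed molecules of the two sides. I note the shift against the starting level: going from B3LYP-D3(BJ)/def2-SVP to B3LYP-D3(BJ)/def2-TZVP//B3LYP-D3(BJ)/def2-SVP, in electronic energy in the gas phase, raises the barrier, counted from the separated molecules, by 3.8 kcal/mol.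

Now I go back to the starting basis set and change the functional, which takes me to PBE0-D3(BJ)/def2-SVP. The saddle point now carries a 12.7 kcal/mol barrier at PBE0-D3(BJ)/def2-SVP//B3LYP-D3(BJ)/def2-SVP in the gas phase, in electronic energy, above the separated molecules. The product side carries a reaction energy of -39.4 kcal/mol at PBE0-D3(BJ)/def2-SVP//B3LYP-D3(BJ)/def2-SVP in the gas phase, in electronic energy, between the separate, relaxed molecules of the two sides. One shift remains to note: going from B3LYP-D3(BJ)/def2-SVP to PBE0-D3(BJ)/def2-SVP//B3LYP-D3(BJ)/def2-SVP, in electronic energy in the gas phase, moves the barrier, counted from the separated molecules, by 0.2 kcal/mol: the two values count as about the same.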